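What could the forecaster see, and what not? It saw the structures, the bonds that change, the level, the medium and what was asked, and it saw no number of the calculation.

What is drawn? The step as drawn is `C[C:4]1(C)[C:2](=O)[O:7][C@@H:6]1c1ccc(Br)cc1>>C[C:4](C)=[C:2]=O.Brc1ccc([CH:6]=[O:7])cc1`. The step drawn here, read from left to right, is a [2+2] cycloreversion of a beta-lactone to a ketene and a carbonyl compound. The ring of the lactone has four members. C4 carries two methyl groups, C6 carries a hydrogen and the bromophenyl group, and C2 is the carbonyl carbon, which O7 joins to C6. In this step C4-C6 breaks and O7-C2 breaks. C4-C2 rises to a double bond in the ketene, and C6-O7 rises to a double bond in the new carbonyl group.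

Which of the two breaking bonds should stretch further? The forecaster reasoned that the two methyl groups would stabilise the ketene carbon C4. It reasoned that the bromophenyl group would stabilise positive or radical character at C6. It pictured negative charge on the C4-C2 fragment and positive charge at C6. It concluded that C4-C6 would break furthest and that O7-C2 would lag. It expected both bonds to be well stretched, and it named a distance for each.

Where on the path should the saddle point lie? The forecaster argued that two bonds would break and that only cumulated and carbonyl pi bonds would form in return. It concluded that the step would be clearly endothermic, and that the transition state should lie late, toward the product side.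

How high should the barrier be? The forecaster thought that the strong ring bonds would have to be broken. It expected a thermally demanding step, and it judged that the dimethyl and aryl substitution would help that step along.

What does the calculation make of the two distances? The optimised reactant ring has a C4-C6 distance of 1.57 Å at the reactant end of the path, and the saddle point has a C4-C6 distance of 2.55 Å at the transition state. The forecast of 2.20 Å for C4-C6 is 0.35 Å shorter than the calculated value. On the ester side of the ring, the same two structures have an O7-C2 distance of 1.37 Å at the reactant end of the path and an O7-C2 distance of 1.72 Å at the transition state. The forecast of 1.80 Å for O7-C2 is 0.08 Å longer than the calculated value and counts as a hit.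

Next comes the look of the saddle point. By bond order is meant the Wiberg bond order in the IAO basis, by charge the IAO charge, at B3LYP-D3(BJ)/def2-SVP. The path runs in one stage. In the calculation the saddle point carries a bond order of 0.20 for C4-C6 at the transition state and a bond order of 0.48 for O7-C2. Beside these stand a bond order of 1.38 for C4-C2 and a bond order of 1.30 for C6-O7. C4-C6 has covered 79% of the way to its product bond order, and O7-C2 has covered 54% of the way to its product bond order. On average the two breaking bonds stand at 66% of their change in bond order. The blind forecast that the transition state would be late holds: the transition state is late.

What does the step cost in energy? What follows is enthalpy at ωB97M-V/def2-TZVP on geometries from B3LYP-D3(BJ)/def2-SVP in the gas phase wherever nothing else is named, with each barrier counted from the minimum at the reactant end of the path. The step as a whole comes with a reaction energy of 27.7 kcal/mol in enthalpy between the minima at the two ends of the path at ωB97M-V/def2-TZVP//B3LYP-D3(BJ)/def2-SVP in the gas phase.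

And how high is the barrier itself? The barrier in enthalpy above the minimum at the reactant end of the path in the gas phase, always with the saddle point and the minima on both sides as optimised at B3LYP-D3(BJ)/def2-SVP, comes to 48.5 kcal/mol at B3LYP-D3(BJ)/def2-SVP, 47.6 kcal/mol at B3LYP/6-31G(d), 53.1 kcal/mol at PBE0-D3(BJ)/def2-TZVP, 60.6 kcal/mol at ωB97X-D/def2-SVP and 57.3 kcal/mol at ωB97M-V/def2-TZVP. The blind forecast of 44.0 kcal/mol for the barrier in enthalpy above the minimum at the reactant end of the path at ωB97M-V/def2-TZVP//B3LYP-D3(BJ)/def2-SVP in the gas phase lies 13.3 kcal/mol under the calculated value.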